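`C[C:3]([CH:1]=[CH2:8])=[CH2:7].NC(=O)[CH:9]=[CH2:2]`

I begin with what stays put. In both reactions the amide `[CH2:2]=[CH:9]C(N)=O` meets a diene with four chain carbons, and every reacting atom keeps its label. C8-C9 forms. C7-C2 forms. C9-C2 drops to a single bond. C8-C1 drops to a single bond. C3-C7 drops to a single bond. C1-C3 rises to a double bond. A six-membered ring closes in the product. All of that is common ground.

Now the one change. `[CH2:8]=[CH:1][C:3](=[CH2:7])C` carries a methyl group on C3. `[CH2:8]=[CH:1][C:3](=[CH2:7])OC(C)=O` carries an acetoxy group on that same carbon. I locate it with care. C3 forms no new bond to the amide, yet it sits on the reacting chain, and two of its bonds change order. C3 is bonded directly to C7, and C7 is one end of a new bond. C8 lies one atom further off, beyond C1. So the varied group stands on a reacting atom, right next to one of the two bond-forming carbons.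

What does the swap do to the barrier? How do the two new bonds look in each member? Where does each reaction end? I take these in turn.

The barrier needs an energy, so I fix the convention now: what follows is electronic energy at ωB97M-V/def2-TZVP on geometries from B3LYP-D3(BJ)/def2-SVP in the gas phase wherever nothing else is named, with each barrier counted from the separated molecules. The members are compared by their endo transition states, and the exo ones are left out. In the calculation, going from the methyl member to the acetoxy member lowers the barrier in electronic energy above the separated molecules at ωB97M-V/def2-TZVP//B3LYP-D3(BJ)/def2-SVP in the gas phase by 1.1 kcal/mol, from 17.4 kcal/mol to 16.3 kcal/mol.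

On to the transition states. The group sits on C3, and C3 is bonded to C7. The bond to ask about now is C7-C2, with C8-C9 beside it. How long are the two? I start with the methyl member. In the optimised structure, C7-C2 at the transition state of the methyl member, 2.11 Å, is shorter than C8-C9, 2.43 Å. I turn to the acetoxy member and ask the same thing. Its computed structure has it this way: C7-C2 at the transition state of the acetoxy member, 2.09 Å, is shorter than C8-C9, 2.42 Å.

Lengths are one measure, and progress in bonding is another. By bond order is meant the Wiberg bond order in the IAO basis, at B3LYP-D3(BJ)/def2-SVP. I look at the methyl member on its own: C7-C2 is further along than C8-C9 at the transition state of the methyl member. Then I set both members side by side: the two members are about the same in the C8-C9 distance, the C7-C2 distance, the share of its change in bond order that C8-C9 has made and the share of its change in bond order that C7-C2 has made, all at the transition state. Where on the path do they stand? The transition state is early in both members.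

Now the end of the step. The ring products are `CC1=CC[C@@H](C(N)=O)CC1` and `CC(=O)OC1=CC[C@H](C(N)=O)CC1`. As computed, the reaction energy in electronic energy between the separate, relaxed molecules of the two sides at ωB97M-V/def2-TZVP//B3LYP-D3(BJ)/def2-SVP in the gas phase for the acetoxy member, -51.9 kcal/mol, is lower than that for the methyl member, -47.4 kcal/mol.

I have one more pair of barriers to look at. The barrier in electronic energy above the separated molecules at B3LYP-D3(BJ)/def2-SVP in the gas phase for the methyl member, 10.3 kcal/mol, and that for the acetoxy member, 9.4 kcal/mol, are about the same.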